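`CC[C:5]1=[CH:9][S:7][C:6](C)(C)[CH:8]=[CH:4]1>>CC/[C:5]([CH:9]=[S:7])=[CH:4]/[CH:8]=[C:6](C)C`

`C[C:6]1(C)[CH:8]=[CH:4][C:5](C(F)(F)F)=[CH:9][S:7]1>>C[C:6](C)=[CH:8]/[CH:4]=[C:5](/C(F)(F)F)[CH:9]=[S:7]`

The two reactions shown share their class: either one, taken from left to right as drawn, is a six-electron ring opening of a 2H-thiopyran, in which the bond from sulfur to the saturated ring carbon breaks, to an open-chain thiocarbonyl compound with a cis middle double bond.

The one change between the two structures is the group on C5: the ethyl member carries an ethyl group there, the trifluoromethyl member a trifluoromethyl group. The left-hand side of each member is a six-membered ring with one sulfur atom and a saturated carbon that bears two methyl groups. S7 stands between C9 and C6 in this ring. The right-hand side of each member is an open chain running from S7 through C9, C5, C4 and C8 to C6, with a thiocarbonyl group at one end and two methyl groups on the carbon at the other. For both members alike, S7-C6 breaks. S7-C9, C6-C8 and C4-C5 each rise to a double bond, and C8-C4 and C5-C9 each drop to a single bond. The changed group sits on C5 on both sides, directly on an atom whose bonds change: C5 is an end of C5-C9 and of C4-C5. C5 is bonded to neither S7 nor C6, the two atoms of the bond that breaks.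

Which member has the lower, that is the more negative, reaction energy is said only for differences above 1.0 kcal/mol; the same structures, those optimised in the gas phase, are used in both media; right-hand side less left-hand side, taken between the reactant and the product, each at its lowest located minimum: that is either member's reaction energy; the level B3LYP-D3(BJ)/def2-SVP and electronic energy are common to the four reaction energies. The ethyl member's reaction energy in the gas phase amounts to 10.5 kcal/mol, the trifluoromethyl member's to 14.4 kcal/mol: a difference of 3.9 kcal/mol, and the ethyl member lies lower. In a conductor-like polarizable continuum model of toluene the ethyl member shows a reaction energy of 9.6 kcal/mol, the trifluoromethyl member one of 13.8 kcal/mol; the ethyl member's reaction energy is the lower of the two, by 4.2 kcal/mol. The difference, the trifluoromethyl member's reaction energy less the ethyl member's, is what a formal exchange would cost or give: the trifluoromethyl member's reaction forwards together with the ethyl member's backwards. The shifts from the gas phase to the conductor-like model of toluene are -0.9 kcal/mol (the ethyl member) and -0.6 kcal/mol (the trifluoromethyl member); the difference was +3.9 kcal/mol and becomes +4.2 kcal/mol: a change of 0.3 kcal/mol. In this class, where 222 pairs of 205 reactions are counted, one reaction energy shifts by 0.7 kcal/mol and a pair's difference by 0.3 kcal/mol (median sizes); in eight pairs out of ten the difference changes by 0.6 kcal/mol at most; 181 pairs can be ranked in the gas phase, and in the conductor-like model of toluene the ranking is unchanged in 177, reversed in none and lost, as too close, in 4; this pair was itself counted. In the case of one more pair from this class, no correction is applied: the difference in the gas phase is taken over in the conductor-like model of toluene, and eight times out of ten that misses by 0.6 kcal/mol or less; of the 181 ranked pairs the ranking survives in 177; the 0.3 kcal/mol of a difference compares with 0.7 kcal/mol for a reaction energy on its own: at least double; whether the continuum model is right in itself, these counts do not say. Carried over unchanged, this pair's difference would be off by 0.3 kcal/mol, within the 0.6 kcal/mol allowed; in the gas phase as in the conductor-like model of toluene, the lower reaction energy belongs to the ethyl member.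

How often such an estimate holds was counted on some computed cases of the class; for further cases it may hold less often.

B3LYP-D3(BJ)/def2-SVP puts the gas-phase reaction energies too low: on the same geometries ωB97M-V/def2-TZVP gives +17.5 kcal/mol for the ethyl member and +21.2 kcal/mol for the trifluoromethyl member.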